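`COC(=O)[N-:6]/[N+:2](C)=[N:7]/C.C[C:9]#[C:5]C(F)F`

Two bonds have to form in this step, N7-C5 and N6-C9, while N7-N2 drops to a single bond and C5-C9 drops to a double bond. For the difluoromethyl member the labelled reaction is `COC(=O)[N-:6]/[N+:2](C)=[N:7]/C.C[C:9]#[C:5]C(F)F>>COC(=O)[N:6]1[N:2](C)[N:7](C)[C:5](C(F)F)=[C:9]1C`. In `C/[N:7]=[N+:2](\C)[N-:6]C(=O)OC` the three nitrogens N6, N2 and N7 form a chain: N6 bears the methoxycarbonyl group, and N2 and N7 each bear a methyl group. In the other partner, C9 bears a methyl group and C5 bears the group that varies. The product of the difluoromethyl member, `COC(=O)N1C(C)=C(C(F)F)N(C)N1C`, holds a five-membered ring.

The one change separates `C[C:9]#[C:5]C(F)F`, with a difluoromethyl group on C5, from `C[C:9]#[C:5]C(F)(F)F`, with a trifluoromethyl group there. One hydrogen of the group is exchanged for one fluorine. The group stands directly on C5, an atom that gains a bond in the step. How high is the barrier in each member? How far has each new bond come at the transition state, and what charge does C5 carry there? Where does each step end?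

What follows is electronic energy at ωB97M-V/def2-TZVP on geometries from B3LYP-D3(BJ)/def2-SVP in the gas phase wherever nothing else is named, with each barrier counted from the complex of the two partners. The calculation finds that from the trifluoromethyl member to the difluoromethyl member the barrier in electronic energy above the complex of the two partners at ωB97M-V/def2-TZVP//B3LYP-D3(BJ)/def2-SVP in the gas phase goes up by 2.1 kcal/mol, from 18.6 kcal/mol to 20.7 kcal/mol.

The transition states come next, and charges are IAO charges and bond orders are Wiberg bond orders in the IAO basis, at B3LYP-D3(BJ)/def2-SVP. The transition state is early in both members. The varied group stands on C5. The bond to ask about next is N7-C5, and beside it N6-C9 at the other carbon. Which of the two has come further in each member? At the transition state of the trifluoromethyl member, N6-C9 and N7-C5 are about equally far along, and at the transition state of the difluoromethyl member, N6-C9 and N7-C5 are about equally far along. Set side by side, the two members are about the same in the share of its change in bond order that N7-C5 has made, the share of its change in bond order that N6-C9 has made, the charge on N7, the charge on N6 and the charge on C9, all at the transition state. What charge sits on C5, the atom bearing the varied group? In the calculation, the charge on C5 at the transition state of the trifluoromethyl member, -0.16 e, is more negative than that at the transition state of the difluoromethyl member, -0.13 e.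

Both members go on to close the ring, and the reaction energy in electronic energy between the minima at the two ends of the path at ωB97M-V/def2-TZVP//B3LYP-D3(BJ)/def2-SVP in the gas phase for the difluoromethyl member, -47.1 kcal/mol, is higher than that for the trifluoromethyl member, -48.7 kcal/mol. The final pair of barriers comes from the method of the geometries: the difluoromethyl member has a 17.8 kcal/mol barrier in electronic energy above the complex of the two partners at B3LYP-D3(BJ)/def2-SVP in the gas phase for the difluoromethyl member, and the trifluoromethyl member has a 15.6 kcal/mol barrier in electronic energy above the complex of the two partners at B3LYP-D3(BJ)/def2-SVP in the gas phase for the trifluoromethyl member.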